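Start with the drawing, `[CH:6](=[O:4])[CH2:3][NH:7][NH2:2]`, and read along the chain with me. C6 is an aldehyde carbon: it carries the hydrogen H6, a double bond to the oxygen O4, and a single bond to the methylene carbon C3. C3 is joined to N7, and N7 to the terminal amino nitrogen N2. On the product side stand three small molecules: `[C-:6]#[O+:4]`, `[CH2:3]=[NH:7]` and `[NH3:2]`. Which bonds must change for that? N2-H6 forms. C6-H6 breaks, N7-N2 breaks, and C3-C6 breaks. The drawing also shows that C3-N7 rises to a double bond and C6-O4 to a triple bond. At the transition state, five of the six named atoms form a ring, and a bond that changes lies outside that ring.

What would you say from the structures alone? A forecaster who saw no number reasoned that the formyl bond to hydrogen is strong and must be given up, so the barrier should be high. It reasoned that three single bonds break against one that forms, and it thought that the new multiple bonds in the fragments would pay back only part of the cost. On the sequence, the forecaster expected C6-H6 to change before N7-N2, since it thought that the cleavage between the nitrogens would have to wait for N7 to build its double bond to C3. The forecaster pictured the hydrogen shared between C6 and N2 at a central transition state. It concluded that the hydrogen shift and the break-up of the skeleton would be separated along the path, so that the path would run in two stages.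

Now walk the path from the reactant end. Two conventions before any number: bond orders are Wiberg bond orders in the IAO basis, and what follows is electronic energy at B3LYP-D3(BJ)/def2-SVP in the gas phase wherever nothing else is named, with each barrier counted from the minimum at the reactant end of the path.

Where is the top of the climb? In the calculation, the transition state lies at 31% of the stretch of the path in which the bonds change. Look at the hydrogen between its two partners there, and at the two skeleton bonds: at 31% of the stretch of the path in which the bonds change the electronic energy at B3LYP-D3(BJ)/def2-SVP in the gas phase is 62.8 kcal/mol above the minimum at the reactant end of the path, with N2-H6 at 1.32 Å (bond order 0.43), C6-H6 at 1.33 Å (0.49), N7-N2 at 2.13 Å (0.53), C3-C6 at 1.70 Å (0.71). How do the two bonds of the forecaster's sequence compare at this place? The computed bond orders say that at the transition state, N7-N2 and C6-H6 are about equally far along. As to the sequence itself, the blind forecast that C6-H6 would change before N7-N2 along the path stays open: the calculation does not settle it. On the position of the saddle point, the forecast that the transition state would be central holds: judged by how far the bond changes have come, the transition state is central.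

How high is that top? The path's own level yields a 62.8 kcal/mol barrier in electronic energy above the minimum at the reactant end of the path at B3LYP-D3(BJ)/def2-SVP in the gas phase. A single-point energy on the same geometry comes out as a 72.2 kcal/mol barrier in electronic energy above the minimum at the reactant end of the path at ωB97M-V/def2-TZVP//B3LYP-D3(BJ)/def2-SVP in the gas phase. The blind forecast of 52.0 kcal/mol for the barrier in electronic energy above the minimum at the reactant end of the path at B3LYP-D3(BJ)/def2-SVP in the gas phase came out 10.8 kcal/mol too low.

Move on toward the product end and look at the same four bonds again, this time with an eye on the link between the methylene carbon and the departing carbonyl carbon: at 76% of the stretch of the path in which the bonds change the electronic energy at B3LYP-D3(BJ)/def2-SVP in the gas phase is 21.5 kcal/mol above the minimum at the reactant end of the path, with N2-H6 at 1.01 Å (bond order 0.87), C6-H6 at 1.88 Å (0.07), N7-N2 at 2.53 Å (0.07), C3-C6 at 2.16 Å (0.17).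

And the number of stages? The blind forecast that the path would run in two stages does not hold: along the path the bonds change in one stage.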